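`CO[C:9]([O:7][CH2:1][C:2](OC(F)(F)F)=[CH2:6])=[CH2:5]`

Both reactants carry a methoxy group on C9, and C9 also holds the methylene carbon C5 by a double bond and is joined through O7 to C1. C1 is bonded to C2, and C2 holds a double bond to the methylene carbon C6. The two structures differ at C2 alone: `[CH2:6]=[C:2]([CH2:1][O:7][C:9](=[CH2:5])OC)OC(F)(F)F` carries a trifluoromethoxy group there, `[CH2:5]=[C:9](OC)[O:7][CH2:1][C:2](=[CH2:6])C(=O)N(C)C` a dimethylcarbamoyl group. As drawn, C5-C6 forms and O7-C1 breaks, while C9-O7 and C1-C2 each rise to a double bond and C5-C9 and C2-C6 each drop to a single bond. The varied group thus sits on an atom of neither the forming nor the breaking bond, directly next to C1 and C6, one end of each. The reacting atoms form a ring of six atoms at the transition state, a boat.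

The forecaster reasoned that the methoxy group on C9 would make the vinyl half a strong donor and that C5 would attack C6 as a nucleophile. It expected the carbonyl of the dimethylcarbamoyl group to pull electrons through C2 and to help that attack. The forecaster thought that the trifluoromethoxy group would withdraw inductively and offer no such through-conjugation, and that its weak residual donation would work against the new bond. It concluded that the dimethylcarbamoyl member should have the lower barrier, and it judged how wide the gap between the two should be.

What follows is electronic energy at ωB97M-V/def2-TZVP on geometries from B3LYP-D3(BJ)/def2-SVP in the gas phase wherever nothing else is named, with each barrier counted from the reactant at its lowest located minimum. The blind forecast that the dimethylcarbamoyl member would have the lower barrier holds: the barrier in electronic energy above the reactant at its lowest located minimum at ωB97M-V/def2-TZVP//B3LYP-D3(BJ)/def2-SVP in the gas phase for the trifluoromethoxy member, 28.6 kcal/mol, is higher than that for the dimethylcarbamoyl member, 24.3 kcal/mol. On the width of the gap, the blind forecast of 2.5 kcal/mol for the gap by which the dimethylcarbamoyl member would lie below the other, both barriers taken in electronic energy above the reactant at its lowest located minimum at ωB97M-V/def2-TZVP//B3LYP-D3(BJ)/def2-SVP in the gas phase, came out 1.8 kcal/mol too small, which counts as a hit. In the calculation, the barrier in electronic energy above the reactant at its lowest located minimum at ωB97M-V/def2-TZVP//B3LYP-D3(BJ)/def2-SVP in the gas phase of the trifluoromethoxy member lies 4.3 kcal/mol above that of the dimethylcarbamoyl member.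

Each member's transition state can now be read bond by bond. The group on C2 stands next to C6, and the bond to look at now is C5-C6. C5-C6 at the transition state of the dimethylcarbamoyl member, 2.25 Å, is shorter than that bond at the transition state of the trifluoromethoxy member, 2.47 Å. Bond orders are Wiberg bond orders in the IAO basis, at B3LYP-D3(BJ)/def2-SVP. On that scale, the share of its change in bond order that C5-C6 has made at the transition state of the dimethylcarbamoyl member, 37%, is larger than that at the transition state of the trifluoromethoxy member, 27%.

C1 is the other neighbour of C2, and the bond to look at there is O7-C1. O7-C1 at the transition state of the trifluoromethoxy member, 1.84 Å, is longer than that bond at the transition state of the dimethylcarbamoyl member, 1.69 Å. In bond order, the share of its change in bond order that O7-C1 has made at the transition state of the dimethylcarbamoyl member, 35%, is smaller than that at the transition state of the trifluoromethoxy member, 47%.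

Within the trifluoromethoxy member, O7-C1 is further along than C5-C6 at the transition state of the trifluoromethoxy member. Within the dimethylcarbamoyl member, C5-C6 and O7-C1 are about equally far along at the transition state of the dimethylcarbamoyl member. The transition state is early in both members.

At the product end of the step, the reaction energy in electronic energy between the separate, relaxed molecules of the two sides at ωB97M-V/def2-TZVP//B3LYP-D3(BJ)/def2-SVP in the gas phase for the dimethylcarbamoyl member, -39.1 kcal/mol, and that for the trifluoromethoxy member, -39.1 kcal/mol, are about the same. A second comparison comes from the method that supplied the geometries. The barrier in electronic energy above the reactant at its lowest located minimum at B3LYP-D3(BJ)/def2-SVP in the gas phase for the trifluoromethoxy member, 23.6 kcal/mol, is higher than that for the dimethylcarbamoyl member, 18.5 kcal/mol.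

Does the C5-C6 distance at the transition state go along with the barrier here?

In this pair the lower barrier in electronic energy above the reactant at its lowest located minimum at ωB97M-V/def2-TZVP//B3LYP-D3(BJ)/def2-SVP in the gas phase goes with the shorter C5-C6 distance at the transition state.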